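In `C[C:7](=O)[O:3][CH2:1]CN>>NC[CH:1]=[O:3].C[CH:7]=O`, what happens at each reacting atom, and what barrier do I quote for the step?

C7-H1 forms, C1-H1 and C7-O3 break, and C1-O3 rises to a double bond. What changes in this step is this: a carbon-hydrogen bond forms, a carbon-hydrogen bond breaks, a carbon-oxygen bond breaks and a carbon-oxygen single bond becomes a double bond; the class of this step holds steps that start from one molecule, taken from two public data sets and computed anew, that share one pattern of such changes with it. The class takes in which changing bonds share an atom and leaves out all else in a structure; in size the members go up to 9 non-hydrogen atoms.

The reactant is the acetate ester of ethanolamine. C7 is the carbonyl carbon of the ester group: it bears a methyl group and a doubly bonded oxygen, and its single bond runs to O3. O3 is the ester oxygen, the bridge between C7 and C1. C1 is a methylene carbon: beyond O3 it bears H1, another hydrogen and an aminomethyl group, whose nitrogen carries two hydrogens of its own. H1 is the one hydrogen that changes carbon, passing from C1 to C7. At the saddle point the reacting atoms C1, O3, C7 and H1 form a ring of four atoms. The step turns one molecule into two. Aminoacetaldehyde is the product that holds C1, now an aldehyde carbon with O3 as its carbonyl oxygen. Acetaldehyde is the product that holds C7, now an aldehyde carbon with the former H1 as its aldehyde hydrogen.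

Both barriers are electronic energies in the gas phase, counted from the minimum at the reactant end of the path, on geometries from B3LYP-D3(BJ)/def2-SVP. The barrier of this step: 78.9 kcal/mol at M06-2X/def2-TZVP; 77.2 kcal/mol at ωB97M-V/def2-TZVP; the move, -1.7 kcal/mol. For that change the class's median is -2.3 kcal/mol over 64 steps computed alike; eight of ten lie between -2.9 kcal/mol and -1.5 kcal/mol; this step lies inside that span. For a next step of this class computed alike, add the class's median to its barrier at M06-2X/def2-TZVP and allow 0.8 kcal/mol either way for the barrier at ωB97M-V/def2-TZVP: of the steps counted, eight of ten or more bear that out. Taken as it is, this step's barrier at M06-2X/def2-TZVP misses the one at ωB97M-V/def2-TZVP by 1.7 kcal/mol; once the median is added the distance is 0.6 kcal/mol (the sum: 76.6 kcal/mol): within the allowance. The 64 steps counted include this step.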